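Start with the drawing: `Cl/C=C(c1ccccc1)/[CH:2]=[CH:5]\[CH:1]=[CH:9]/[CH3:8]>>Cl/C=C(\c1ccccc1)[CH2:2]/[CH:5]=[CH:1]\[CH:9]=[CH2:8]`. C8 is a methyl carbon at one end of the chain and carries H8. C2 stands at the other end of the diene and holds one hydrogen. It is joined to an alkene carbon that carries the phenyl ring and is double-bonded to a carbon bearing chlorine. The carbons between, C9, C1 and C5, carry one hydrogen each and no other group. H8 has to move from C8 to C2: the H8-C2 bond forms and the H8-C8 bond breaks. C8-C9 rises to a double bond, C1-C5 rises to a double bond, C9-C1 drops to a single bond and C5-C2 drops to a single bond. As drawn, from left to right, this step is a [1,5]-sigmatropic hydrogen shift.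

The forecaster pictured the reactant as one long conjugated system. The forecaster reasoned that saturating C2 would cut this system into two pieces and would cost energy. The forecaster judged the terminal vinyl group of the product to be slightly less stable than the disubstituted double bond of the reactant. Both effects should make the step uphill. The forecaster thought the cost of forcing the hydrogen into its bridging position would be the main part of the barrier. It reasoned that the saddle point would keep some delocalization and would escape the full penalty. The uphill energy should still push the barrier somewhat above that of an unsubstituted cis-diene.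

For the numbers, unless something else is named, an energy here is an electronic energy at ωB97M-V/def2-TZVP on geometries from B3LYP-D3(BJ)/def2-SVP in the gas phase, and a barrier is counted from the reactant at its lowest located minimum. The calculation gives a 40.7 kcal/mol barrier in electronic energy above the reactant at its lowest located minimum at ωB97M-V/def2-TZVP//B3LYP-D3(BJ)/def2-SVP in the gas phase. On that climb, the blind forecast of 35.0 kcal/mol for the barrier in electronic energy above the reactant at its lowest located minimum at ωB97M-V/def2-TZVP//B3LYP-D3(BJ)/def2-SVP in the gas phase came out 5.7 kcal/mol too low.

The same saddle point can be quoted in other kinds of energy. With zero-point energy counted, the step shows a 37.9 kcal/mol barrier in electronic energy with zero-point energy above the reactant at its lowest located minimum at ωB97M-V/def2-TZVP//B3LYP-D3(BJ)/def2-SVP in the gas phase. Enthalpy brings a 37.0 kcal/mol barrier in enthalpy above the reactant at its lowest located minimum at ωB97M-V/def2-TZVP//B3LYP-D3(BJ)/def2-SVP in the gas phase. Harmonic free energy brings a 39.5 kcal/mol barrier in free energy (harmonic, 1 atm) above the reactant at its lowest located minimum at ωB97M-V/def2-TZVP//B3LYP-D3(BJ)/def2-SVP in the gas phase. Low modes after Grimme bring a 39.0 kcal/mol barrier in free energy (low modes after Grimme, 1 atm) above the reactant at its lowest located minimum at ωB97M-V/def2-TZVP//B3LYP-D3(BJ)/def2-SVP in the gas phase. A standard state is the reference pressure or concentration at which each species is counted when a free energy is quoted. At the molar standard state, the harmonic treatment gives a 39.5 kcal/mol barrier in free energy (harmonic, 1 M) above the reactant at its lowest located minimum at ωB97M-V/def2-TZVP//B3LYP-D3(BJ)/def2-SVP in the gas phase. The Grimme treatment at that standard state gives a 39.0 kcal/mol barrier in free energy (low modes after Grimme, 1 M) above the reactant at its lowest located minimum at ωB97M-V/def2-TZVP//B3LYP-D3(BJ)/def2-SVP in the gas phase.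

Now the same structures, taken through other methods. Keeping the structures of the saddle point and of the minima on both sides as B3LYP-D3(BJ)/def2-SVP gave them, the barrier in electronic energy above the reactant at its lowest located minimum in the gas phase is 38.8 kcal/mol at B3LYP-D3(BJ)/def2-SVP, 40.3 kcal/mol at M06-2X/6-31G(d), 40.8 kcal/mol at M06-2X/def2-TZVP, 37.0 kcal/mol at PBE0-D3(BJ)/def2-SVP and 40.7 kcal/mol at ωB97M-V/def2-TZVP. Each method can also be set against the one that made the geometries. In electronic energy in the gas phase, the change from B3LYP-D3(BJ)/def2-SVP to M06-2X/6-31G(d)//B3LYP-D3(BJ)/def2-SVP raises the barrier, counted from the reactant at its lowest located minimum, by 1.5 kcal/mol. In electronic energy in the gas phase, the change from B3LYP-D3(BJ)/def2-SVP to M06-2X/def2-TZVP//B3LYP-D3(BJ)/def2-SVP raises the barrier, counted from the reactant at its lowest located minimum, by 2.0 kcal/mol. In electronic energy in the gas phase, the change from B3LYP-D3(BJ)/def2-SVP to PBE0-D3(BJ)/def2-SVP//B3LYP-D3(BJ)/def2-SVP lowers the barrier, counted from the reactant at its lowest located minimum, by 1.8 kcal/mol.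

That leaves where the step leads. The step has a reaction energy in electronic energy between the minima at the two ends of the path at ωB97M-V/def2-TZVP//B3LYP-D3(BJ)/def2-SVP in the gas phase that comes to 2.6 kcal/mol. It also has a reaction energy in electronic energy between the minima at the two ends of the path at B3LYP-D3(BJ)/def2-SVP in the gas phase that comes to 4.9 kcal/mol. The calculation adds a reaction energy in electronic energy between the separate, relaxed molecules of the two sides at ωB97M-V/def2-TZVP//B3LYP-D3(BJ)/def2-SVP in the gas phase that comes to 2.1 kcal/mol. The blind forecast of 7.0 kcal/mol for the reaction energy in electronic energy between the separate, relaxed molecules of the two sides at ωB97M-V/def2-TZVP//B3LYP-D3(BJ)/def2-SVP in the gas phase came out 4.9 kcal/mol too high.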